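`C[CH:7]=[N+:4]=[N-:9].FC(F)[C:2]#[CH:8]>>C[C@@H:7]1[N:4]=[N:9][C:2](C(F)F)=[CH:8]1` is the methyl member and `[CH2:7]=[N+:4]=[N-:9].FC(F)[C:2]#[CH:8]>>FC(F)[C:2]1=[CH:8][CH2:7][N:4]=[N:9]1` the hydrogen member. The two reactions shown share their class: either one, taken from left to right as drawn, is a 1,3-dipolar cycloaddition of a diazo compound to an alkyne. The single change between the two is on C7: the methyl member has a methyl group there, the hydrogen member a hydrogen atom in its place. The left-hand side of each reaction holds two molecules: the diazo compound with the chain C7, N4, N9 and formal charges on N4 and N9, and an alkyne whose C2 bears a difluoromethyl group and is triple-bonded to C8. The right-hand side holds one molecule, a ring of five atoms: C7, N4, N9, C2, C8. Two bonds are new in both members, C7-C8 and N9-C2, and none is gone. C7-N4 drops to a single bond, C8-C2 drops from a triple to a double bond, and the formal charges are gone. On both sides the changed group sits directly on C7, itself an atom whose bonds change.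

Lower means more negative or less positive, and a lower member is named only where the two differ by more than 1.0 kcal/mol; the level B3LYP-D3(BJ)/def2-SVP and electronic energy are common to the four reaction energies; both reaction energies are defined alike: the difference between the separate, relaxed molecules of the two sides, with the left-hand side subtracted; the structures of reactants and products were optimised once, in the gas phase, and both media use them. Taken in the gas phase, the reaction energy is -59.9 kcal/mol in the methyl member's case and -58.6 kcal/mol in the hydrogen member's, so that the methyl member lies 1.3 kcal/mol lower. For the reaction energy in a conductor-like polarizable continuum model of acetonitrile the calculation returns -60.9 kcal/mol for the methyl member and -60.0 kcal/mol for the hydrogen member; neither is named as the lower, since 0.9 kcal/mol is too close to call. On paper, the hydrogen member's reaction forwards and the methyl member's backwards add up to an exchange, whose energy is the hydrogen member's reaction energy less the methyl member's. As the medium changes, the methyl member's reaction energy shifts by -1.0 kcal/mol, the hydrogen member's by -1.4 kcal/mol; with its sign, the difference is +1.3 kcal/mol before and +0.9 kcal/mol after the change, 0.4 kcal/mol apart. The count for this class covers 329 pairs built from 315 reactions: this change of medium shifts a reaction energy by 1.0 kcal/mol and the difference within a pair by 0.6 kcal/mol, median sizes; in eight pairs out of ten the difference changes by at most 1.6 kcal/mol; ranking is possible in the gas phase for 261 pairs: in the conductor-like model of acetonitrile the ranking comes out the same in 227, opposite in none, too close to call in 34; that count includes this pair. If a further pair from the class is to be judged, take the difference as it stands in the gas phase and use that value in the conductor-like model of acetonitrile: eight pairs out of ten stay within 1.6 kcal/mol; of the 261 ranked pairs the ranking survives in 227; one reaction energy alone shifts by 1.0 kcal/mol in the median, more than the 0.6 kcal/mol of a difference but short of double; whether the continuum model is right in itself, these counts do not say. This pair: a change of 0.4 kcal/mol in the difference, within the 1.6 kcal/mol that covers eight pairs in ten; and a ranking is possible in the gas phase (the methyl member lower) but not in the conductor-like model of acetonitrile.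

How often such an estimate holds was counted on some computed cases of the class; for further cases it may hold less often.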